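`Br[C:5]([CH:2]=[CH2:4])=[CH2:1].FC[CH:3]=[O:7]>>FC[C@@H:3]1[CH2:4][CH:2]=[C:5](Br)[CH2:1][O:7]1`

`O=C[C:5]([CH:2]=[CH2:4])=[CH2:1].FC[CH:3]=[O:7]>>O=C[C:5]1=[CH:2][CH2:4][C@H:3](CF)[O:7][CH2:1]1`

Taken from left to right as drawn, each of the two reactions is a hetero-Diels-Alder reaction of a diene with a heterodienophile.

The bromo member and the formyl member differ in one group, the substituent on C5: a bromine atom in the bromo member, a formyl group in the formyl member. On the left-hand side of each reaction stand two molecules. One is the diene, with the double bonds C1-C5 and C2-C4 joined by the single bond C2-C5. The other, the same in both members, is an aldehyde with the double bond C3-O7 and a fluoromethyl group on C3. On the right-hand side stands one molecule, a six-membered ring of the atoms O7, C1, C5, C2, C4 and C3. Two bonds are new there, C4-C3 and C1-O7. C3-O7 drops to a single bond, as do C5-C1 and C4-C2, and C2-C5 rises to a double bond. On both sides the changed group stands directly on C5, an atom whose bonds change. C5 is bonded to C1, one end of the new bond C1-O7.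

Only the level changes; the reaction energies stay electronic and in the gas phase; at neither level is a structure relaxed again: reactants and products stand as optimised at B3LYP-D3(BJ)/def2-SVP; for both members the reaction energy is taken between the separate, relaxed molecules of the two sides, right-hand side less left-hand side; two reaction energies within 1.0 kcal/mol of each other are too close to call; otherwise the more negative one is named as the lower.

For the reaction energy at B3LYP-D3(BJ)/def2-SVP the calculation returns -31.2 kcal/mol for the bromo member and -34.0 kcal/mol for the formyl member; the formyl member's reaction energy is the lower of the two, by 2.8 kcal/mol.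

At ωB97M-V/def2-TZVP, -30.8 kcal/mol is computed as the reaction energy of the bromo member, -33.8 kcal/mol as that of the formyl member; the formyl member's reaction energy is the lower of the two, by 3.0 kcal/mol.

Subtracting the bromo member's reaction energy from the formyl member's gives the energy of a formal exchange: the formyl member's reaction forwards, the bromo member's backwards.

Between B3LYP-D3(BJ)/def2-SVP and ωB97M-V/def2-TZVP the shifts in reaction energy are +0.4 kcal/mol for the bromo member, +0.2 kcal/mol for the formyl member; the difference reads -2.8 kcal/mol at B3LYP-D3(BJ)/def2-SVP and -3.0 kcal/mol at ωB97M-V/def2-TZVP and so changes by 0.2 kcal/mol.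

For 1,499 counted pairs from 1,358 reactions of the class, signs aside, the median is 1.3 kcal/mol for a reaction energy's shift and 0.5 kcal/mol for a difference's change, and 1.3 kcal/mol bounds the change in eight pairs out of ten; of 1,075 pairs with a lower member at B3LYP-D3(BJ)/def2-SVP, that member is still the lower at ωB97M-V/def2-TZVP in 960, the other one in 2, and the call is too close in 113; the pairs counted for the class include this pair.

For a pair of the class that was not counted, estimate the difference at ωB97M-V/def2-TZVP by the one at B3LYP-D3(BJ)/def2-SVP; eight times out of ten the two lie within 1.3 kcal/mol; of the 1,075 ranked pairs the ranking survives in 960; a difference changes by 0.5 kcal/mol in the median, a reaction energy on its own shifts by 1.3 kcal/mol: at least twice as much; whether either level is right in itself, these counts do not say.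

The rule, applied to this pair, misses by 0.2 kcal/mol, within the 1.3 kcal/mol allowed; the formyl member stays the lower member, at B3LYP-D3(BJ)/def2-SVP and at ωB97M-V/def2-TZVP.

How often such an estimate holds was counted on some computed cases of the class; for further cases it may hold less often.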